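`Br[C:5]1=[CH:3][CH:8]=[CH:4][C@H:6]1[SiH3:1]>>Br[C:5]1([SiH3:1])[CH:6]=[CH:4][CH:8]=[CH:3]1`

`CO[C:5]1=[CH:3][CH:8]=[CH:4][C@@H:6]1[SiH3:1]>>CO[C:5]1([SiH3:1])[CH:3]=[CH:8][CH:4]=[CH:6]1`

Taken from left to right as drawn, the one reaction is a [1,5]-sigmatropic shift of a silyl group around a cyclopentadiene ring and so is the other.

One group separates the two structures: the bromo member has a bromine atom on C5, and the methoxy member has a methoxy group on C5, bound through its oxygen. On the left-hand side of each reaction stands a five-membered carbon ring with two double bonds, C5=C3 and C8=C4, and with the silyl group on the saturated ring carbon C6. On the right-hand side stands a five-membered ring with the silyl group on C5, which is now the saturated ring carbon. In both members Si1-C5 is a new bond and Si1-C6 is lost. C6-C4 rises to a double bond, C3-C8 rises to a double bond, C5-C3 drops to a single bond and C8-C4 drops to a single bond. The changed group sits on an atom whose bonds change: on the left-hand side on C5, next to C6, and on the right-hand side on C5, sharing that carbon with Si1.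

The four reaction energies are electronic energies, computed at B3LYP-D3(BJ)/def2-SVP; a difference of 1.0 kcal/mol or less is too close to call; above that, the lower reaction energy is the more negative or less positive one; in the solvent model no structure is relaxed again: reactants and products stand as optimised in the gas phase; for both members the reaction energy is taken between the reactant and the product, each at its lowest located minimum, right-hand side less left-hand side.

Taken in the gas phase, the reaction energy is 2.7 kcal/mol in the bromo member's case and 14.8 kcal/mol in the methoxy member's: a difference of 12.1 kcal/mol, and the bromo member lies lower.

In a conductor-like polarizable continuum model of acetonitrile the reaction energy of the bromo member is 2.6 kcal/mol and that of the methoxy member 14.8 kcal/mol, so that the bromo member lies 12.2 kcal/mol lower.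

The difference, the methoxy member's reaction energy less the bromo member's, is what a formal exchange would cost or give: the methoxy member's reaction forwards together with the bromo member's backwards.

The step from the gas phase to the conductor-like model of acetonitrile changes the reaction energy of the bromo member by -0.1 kcal/mol and that of the methoxy member by 0.0 kcal/mol: the difference goes from +12.1 kcal/mol to +12.2 kcal/mol, a change of 0.1 kcal/mol.

For 127 pairs from 106 reactions of the class, the median shift of a reaction energy is 0.2 kcal/mol in size, the median change of a difference 0.4 kcal/mol; eight in ten differences change by 0.6 kcal/mol or less; a lower member is named in the gas phase in 108 pairs; in the conductor-like model of acetonitrile that member stays lower in 104, gives way in none, and the call is too close in 4; that count includes this pair.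

For one more pair from the class, the difference in the gas phase serves as the estimate in the conductor-like model of acetonitrile, to within 0.6 kcal/mol eight times out of ten; the lower member stays the lower in 104 of 108 pairs that can be ranked; single reaction energies are shifted no more than differences in this class: 0.2 kcal/mol against 0.4 kcal/mol in the median; the 0.6 kcal/mol reflects how the differences scatter, not how accurate the continuum model is.

Held against that rule, this pair's difference changes by 0.1 kcal/mol, within the rule's 0.6 kcal/mol; and the bromo member keeps the lower reaction energy from the gas phase to the conductor-like model of acetonitrile.

How often such an estimate holds was counted on some computed cases of the class; for further cases it may hold less often.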